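Student: What actually happens when these two molecules meet?

Tutor: How far has each changing bond come by the time the step reaches its transition state? Take the drawing as our starting point: `FC(F)(F)[C:5](C(F)(F)F)=[O+:7][O-:9].CC(C)[OH:1]>>CC(C)[O:1][C:5](C(F)(F)F)(C(F)(F)F)[O:7][OH:9]`. The step drawn here, read from left to right, is an addition of the O-H bond of a single water or alcohol molecule across a carbonyl oxide, computed in the gas phase. Partner A is `[O-:9][O+:7]=[C:5](C(F)(F)F)C(F)(F)F`, which bears C5, O7 and O9, and partner B is `CC(C)[OH:1]`, which bears O1 and H1.

Read the left side. Two trifluoromethyl groups sit on C5, which is double-bonded to O7; O7 bears a formal positive charge and is joined to O9, which bears a formal negative charge. On the other molecule, O1 carries an isopropyl group and H1. Now compare the right side. C5-O1 forms, O9-H1 forms and O1-H1 breaks, and C5-O7 drops to a single bond. Two bonds form and one breaks, and H1 ends on O9. Three questions stand open. How long are these bonds at the saddle point? How far has each travelled in bond order? Which partner supplies charge?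

The saddle point, with a single imaginary frequency of 187i cm-1, has lengths of 2.02 Å for C5-O1 and 1.72 Å for O9-H1 and 1.01 Å for O1-H1 at the transition state. For scale, the path offers O1-H1 measuring 0.97 Å at the reactant end of the path, C5-O1 measuring 1.37 Å at the product end of the path and O9-H1 measuring 0.97 Å.

To grade progress, a scale is needed: the bond orders are of Wiberg's kind, in the IAO basis and the charges are IAO charges, at B3LYP-D3(BJ)/def2-SVP. C5-O1 has covered 26% of the way to its product bond order at the transition state. O9-H1 has covered 17% of the way to its product bond order, and O1-H1 has covered 16% of the way to its product bond order. O9-H1 and O1-H1 are about equally far along at the transition state. And the drawn double bond? The saddle point has a bond order of 1.42 for C5-O7 at the transition state. Where does the transition state lie between the two ends? On average the three forming and breaking bonds stand at 20% of their change in bond order, and this is an early transition state.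

Charge moves between the partners as well: partner B has given up 0.17 e of charge at the transition state, and partner A has taken up 0.17 e of charge at the transition state. What moves along the imaginary mode? Within that mode, of the stretching of the three forming and breaking bonds in the imaginary mode, O9-H1 makes up 66%, while of the stretching of the three forming and breaking bonds in the imaginary mode, C5-O1 makes up 31%.

Now the height. For this, unless the sentence names something else, read every energy as electronic energy at ωB97M-V/def2-TZVP on geometries from B3LYP-D3(BJ)/def2-SVP in the gas phase and every barrier as measured from the separated molecules. The calculation gives a barrier of -6.7 kcal/mol above the separated molecules, in electronic energy at ωB97M-V/def2-TZVP//B3LYP-D3(BJ)/def2-SVP in the gas phase. Beside it stands a barrier of 2.0 kcal/mol above the complex of the two partners, in electronic energy at ωB97M-V/def2-TZVP//B3LYP-D3(BJ)/def2-SVP in the gas phase. The separated molecules first bind to a complex that lies 8.7 kcal/mol below them; the saddle point lies above that complex and below the separated molecules: hence the minus sign. Where does the step end? The product, `CC(C)OC(OO)(C(F)(F)F)C(F)(F)F`, comes with a reaction energy that comes to -62.8 kcal/mol between the separate, relaxed molecules of the two sides, in electronic energy at ωB97M-V/def2-TZVP//B3LYP-D3(BJ)/def2-SVP in the gas phase.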